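A: The bonds to make and break stand in `CCC[C:5](=[O:7])/[CH:1]=[C:4](/C)[O:2][SiH:8](C)C>>CCC/[C:5]([O:7][SiH:8](C)C)=[CH:1]/[C:4](C)=[O:2]`: O7-Si8 forms and O2-Si8 breaks.

B: Which atom is Si8, and what does it carry?

A: Si8 is a silicon bearing one hydrogen and two methyl groups, and it keeps all three on both sides of the arrow. The silyl group simply changes oxygen.

B: And the carbon chain between the two oxygens, does it stay as it is?

A: Its bonds change as drawn. In `CCC[C:5](=[O:7])/[CH:1]=[C:4](/C)[O:2][SiH:8](C)C`, C5 is a carbonyl carbon with O7 doubly bonded and a propyl group attached, C1 bears one hydrogen and is joined to C4 by a double bond, and C4 holds a methyl group and O2. In `CCC/[C:5](=[CH:1]/[C:4](C)=[O:2])[O:7][SiH:8](C)C`, the carbonyl stands at C4 with O2 doubly bonded, C5 holds the propyl group and the silylated O7, and the carbon-carbon double bond lies between C5 and C1.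

B: Does any link of the carbon skeleton break?

A: None does. Exactly one bond forms and one breaks, both at Si8, and the pattern of single and double bonds shifts along the chain O2, C4, C1, C5, O7.

B: Are the two oxygens on the same side of the chain as drawn?

A: In the reactant, O2 and C5 stand on the same side of the C1-C4 double bond. In the product, O7 and C4 stand on the same side of the C5-C1 double bond. Three carbons separate the two oxygens.

B: What tells the two ends apart?

A: The alkyl group alone: the carbonyl carbon bears a propyl group in the reactant and a methyl group in the product.

B: How high is the saddle point between these two structures?

A: Energies are electronic, at B3LYP-D3(BJ)/def2-SVP; the barrier is counted from the minimum at the reactant end of the path; each number in a solvent rests on single points at the gas-phase geometries and is set against the gas phase; 0.5 kcal/mol or less counts as about the same. The calculation finds for this silyl shift a barrier of 6.3 kcal/mol in the gas phase.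

B: For acetonitrile, the conductor-like model lowers the barrier by 0.7 kcal/mol; SMD lowers it by 1.0 kcal/mol. For toluene, the conductor-like model lowers the barrier by 0.3 kcal/mol; SMD lowers it by 0.4 kcal/mol: both count as about the same as in the gas phase.

A: Acetonitrile and toluene leave the barrier about where the other does, 0.4 kcal/mol apart, both in the conductor-like model. By charge is meant the IAO charge. The labelled atoms are the oxygens O2 and O7, the carbons C1, C4 and C5 of the chain between them, and the silicon Si8; O7-Si8 forms, O2-Si8 breaks, C5-C1 rises to a double bond, C4-O2 rises to a double bond, O7-C5 drops to a single bond, and C1-C4 drops to a single bond.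

B: Signs aside, the labelled atoms bear about as much charge at the transition state as at the reactant end of the path. Take 100 steps computed alike whose labelled atoms bear about as much charge, signs aside, at the transition state: acetonitrile in the conductor-like model lowers the barrier in 46 of them, leaves it about the same in 36 and raises it in 18; this step is among the 46 with the lower barrier; in SMD acetonitrile lowers this step's barrier.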